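The bonds that have to break in `CO[C:2]1(OC)[O:1][O:3][O:7][CH2:8]1>>[O+:7]([O-:3])=[CH2:8].CO[C:2](OC)=[O:1]` are C8-C2 and O3-O1. The step drawn here, read from left to right, is a cycloreversion of a primary ozonide to a carbonyl oxide and a carbonyl compound. The reactant `CO[C:2]1(OC)[CH2:8][O:7][O:3][O:1]1` is a five-membered ring running C2, O1, O3, O7, C8 and back to C2, with three oxygens in a row between the two carbons. C2 carries two methoxy groups beside its ring bonds to O1 and C8, and C8 is a methylene carbon with two hydrogens. The ring comes apart into two separate molecules. In `[CH2:8]=[O+:7][O-:3]`, C8-O7 rises to a double bond; O7 bears a formal positive charge and O3, now at the end of the chain, a formal negative charge. In `CO[C:2](=[O:1])OC`, O1-C2 rises to a double bond, and C2 bears that carbonyl oxygen and the two methoxy groups. Both barriers are electronic energies in the gas phase, counted from the reactant at its lowest located minimum, on geometries from B3LYP-D3(BJ)/def2-SVP. -2.7 kcal/mol: by so much this step's barrier moves from M06-2X/def2-TZVP, 27.3 kcal/mol, to ωB97M-V/def2-TZVP, 24.6 kcal/mol. Of its class 31 steps are computed alike: for them that move has a median of -1.4 kcal/mol, and eight of ten lie between -1.8 kcal/mol and -1.3 kcal/mol: this step lies under the lower end of that span. Take the barrier at M06-2X/def2-TZVP of a next step computed alike and add the median of its class; the barrier at ωB97M-V/def2-TZVP should lie within 0.4 kcal/mol of that: eight of ten or more of the counted steps lay inside. If nothing is added, this step's barrier at M06-2X/def2-TZVP is 2.7 kcal/mol off the one at ωB97M-V/def2-TZVP; adding the median gives 25.9 kcal/mol and leaves 1.3 kcal/mol: outside the allowance. This step belongs to the 31 steps counted. ωB97M-V/def2-TZVP puts the barriers of this class too high, and here B3LYP-D3(BJ)/def2-SVP happens to be the better guide: in the gas phase it gives this step an electronic barrier of 14.5 kcal/mol above the reactant at its lowest located minimum.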